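A: Start from `O=[N+]([O-])[CH2:9]/[CH:5]=[CH:7]\[CH:8]=[CH2:4]`. C9 carries the nitro group and H9, and it is joined to C5. C5-C7 is a double bond drawn cis, C7-C8 is single, and C8-C4 is the terminal double bond with a methylene end at C4.

B: And the product?

A: `O=[N+]([O-])/[CH:9]=[CH:5]\[CH:7]=[CH:8]/[CH3:4]`. H9-C9 breaks and H9-C4 forms. C9-C5 rises to a double bond, C5-C7 drops to a single bond, C7-C8 rises to a double bond, C8-C4 drops to a single bond. The nitro group ends up on a double-bond carbon, next to the diene.

B: What would one expect from that alone?

A: The forecaster reasoned that the nitro group would let C9 carry partial negative charge, so that the barrier should come down. It also expected the product to be much more stable through conjugation of the nitro group with the diene. The forecaster concluded that the transition state should therefore lie toward the reactant side. It expected H9-C9 to be stretched only partly, and it expected H9-C4 to be the longer of the two. The forecaster judged that the breaking bond would be further along than the forming one.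

B: Then where does H9 sit at the saddle point?

A: In the optimised structure H9-C4 at the transition state, 1.40 Å, is shorter than H9-C9, 1.46 Å.

B: On the forming bond?

A: The blind forecast of 1.50 Å for H9-C4 at the transition state is 0.10 Å longer than the calculated value and counts as a hit. For its partner, the forecast of 1.38 Å for H9-C9 is 0.08 Å shorter than the calculated value and counts as a hit.

B: How far has each bond changed? Define your measure.

A: Here by bond order is meant the Wiberg bond order in the IAO basis, by charge the IAO charge, at B3LYP-D3(BJ)/def2-SVP. On that measure H9-C4 has covered 50% of the way to its product bond order at the transition state, and H9-C9 has covered 54% of the way to its product bond order.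

B: Which of the two is further?

A: The blind forecast that H9-C9 would be further along than H9-C4 at the transition state does not hold: H9-C9 and H9-C4 are about equally far along at the transition state. The calculation adds that this is a central transition state.

B: Does H9 change its charge on the way?

A: It carries a charge of 0.17 e on H9 at the reactant end of the path and a charge of 0.15 e on H9 at the transition state.

B: Now the energies. State the convention.

A: From here on, what follows is free energy (harmonic, 1 atm) at ωB97M-V/def2-TZVP on geometries from B3LYP-D3(BJ)/def2-SVP in the gas phase wherever nothing else is named, with each barrier counted from the reactant at its lowest located minimum. The climb comes out as a 37.7 kcal/mol barrier in free energy (harmonic, 1 atm) above the reactant at its lowest located minimum at ωB97M-V/def2-TZVP//B3LYP-D3(BJ)/def2-SVP in the gas phase.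

B: And where does the step end?

A: With a -0.2 kcal/mol reaction energy in free energy (harmonic, 1 atm) between the separate, relaxed molecules of the two sides at ωB97M-V/def2-TZVP//B3LYP-D3(BJ)/def2-SVP in the gas phase.

B: The height of the barrier, then?

A: The blind forecast of 31.0 kcal/mol for the barrier in free energy (harmonic, 1 atm) above the reactant at its lowest located minimum at ωB97M-V/def2-TZVP//B3LYP-D3(BJ)/def2-SVP in the gas phase lies 6.7 kcal/mol under the calculated value.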